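In `C=[C:4](O[C:3](N)=[O:6])[C:8](C)=O>>C=[C:4]1O[C:3]1(N)[O:6][C:8](C)=O` the reacting atoms carry, as drawn, an amino group and the carbonyl oxygen O6 on C3, a methylene end on C4, and a methyl group and a carbonyl oxygen on C8. A class here gathers steps in which the same bonds change; in this step a carbon-carbon bond forms, a carbon-oxygen bond forms, a carbon-carbon bond breaks and a carbon-oxygen double bond becomes a single bond; its fellow members are steps that start from one molecule, from two public data sets, recomputed here. The class takes in which changing bonds share an atom and leaves out all else in a structure; in size the members go up to 10 non-hydrogen atoms. The reactant is one open-chain molecule with two carbonyl carbons, C3 and C8, on either side of the alkene carbon C4. C3 belongs to a carbamate group, whose ester oxygen links it to C4; C8 belongs to an acetyl group bonded directly to C4. C4-C8 breaks and C8-O6 forms, which moves the acetyl group from C4 to O6. C3-O6 drops to a single bond, and C3-C4 forms. At the saddle point C3, C4, C8 and O6 make up a ring of four atoms. The product `C=[C:4]1O[C:3]1(N)[O:6][C:8](C)=O` holds a new ring of three atoms, made of C3, C4 and the oxygen that linked them in the carbamate group. C3 now bears the amino group and, through O6, the acetyl group, while C4 bears the methylene end beside the ring oxygen. Gas phase, electronic energies, barriers from the minimum at the reactant end of the path; the geometries come from B3LYP-D3(BJ)/def2-SVP. At B3LYP-D3(BJ)/def2-SVP this step's barrier is 84.3 kcal/mol, at ωB97M-V/def2-TZVP 83.1 kcal/mol: a move by -1.2 kcal/mol. Eight of ten of the 119 steps of its class computed alike show a move between -3.0 kcal/mol and +3.2 kcal/mol, with a median of -0.3 kcal/mol: this step lies inside that span. A small median move, -0.3 kcal/mol: the allowance is what to mind; for a next step of this class computed alike, add the class's median to its barrier at B3LYP-D3(BJ)/def2-SVP and allow 3.5 kcal/mol either way for the barrier at ωB97M-V/def2-TZVP: in the class itself that held for eight of ten or more of the steps. With nothing added this step's barriers at B3LYP-D3(BJ)/def2-SVP and at ωB97M-V/def2-TZVP lie 1.2 kcal/mol apart; with the median added the sum reads 84.0 kcal/mol and misses by 0.9 kcal/mol: within the allowance. The 119 steps counted include this step.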